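Which groups sit on the reacting atoms of `O=[C:2]1[CH:5]=[C:3](C2CCC2)[CH2:1]1>>O=[C:2]=[CH:5][C:3](C1CCC1)=[CH2:1]`? On the left, C2 bears the carbonyl oxygen, C3 bears a cyclobutyl group, C5 bears one hydrogen and C1 bears two. C2, C5, C3 and C1 make up a four-membered ring.

What kind of step is this? As drawn, from left to right, this step is an electrocyclic ring opening of a cyclobutenone to a vinylketene.

Which bonds change? C2-C1 breaks, and the four-membered ring is open. C2-C5 rises to a double bond, so C2 carries two double bonds, one to the oxygen and one to C5. C3-C1 rises to a double bond. C5-C3 drops to a single bond.

What molecule results? An open chain, in which C1 is a methylene end on C3, and C5, with its hydrogen, links C3 to the ketene carbon C2.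

The barriers told here are electronic energies, all at B3LYP-D3(BJ)/def2-SVP; barriers are heights above the reactant at its lowest located minimum; the geometries are those optimised in the gas phase, and a solvent model enters by single-point energies on them.

The barrier of this step is 25.8 kcal/mol in the gas phase, 26.7 kcal/mol in a conductor-like polarizable continuum model of toluene; that makes a shift of +0.9 kcal/mol.

Taking the 919 counted steps of the class together, the shifts centre on a median of +0.8 kcal/mol, with eight of ten inside +0.3 kcal/mol to +1.1 kcal/mol; this step is one of the counted; it lies within that span.

For a further step that belongs to this class, add 0.8 kcal/mol to its barrier in the gas phase to estimate the one in the conductor-like model of toluene; the margin that goes with the estimate is 0.5 kcal/mol, the farthest that the span runs from its median; no error of a continuum model is in that margin, only the spread of the shift; at 0.5 kcal/mol the margin is over half of the median's 0.8 kcal/mol: the rule says which way the barrier shifts rather than how far.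

This step's barrier by the rule is 25.8 kcal/mol plus 0.8 kcal/mol, which is 26.6 kcal/mol; in the conductor-like model of toluene the calculation finds 26.7 kcal/mol; the two lie 0.1 kcal/mol apart, inside the margin; the barrier in the gas phase, left as it is, lies 0.9 kcal/mol from the value computed in the conductor-like model of toluene.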